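`C1CC[C:6]2(C1)[O:1][O:2][O:5][CH2:4]2>>[O:5]=[CH2:4].C1CC[C:6](=[O+:1][O-:2])C1`

As drawn, the reactant is a five-membered ring of three oxygens in a row and two carbons, joined through one shared carbon to a cyclopentane ring. Two bonds break, C6-C4 and O2-O5. The methylene group leaves with its oxygen as a carbonyl compound, and the ring carbon keeps the other two oxygens.

The two fragments stay close: where the path ends, the product molecules lie side by side in one complex.

The IAO charges on the labelled atoms, at B3LYP-D3(BJ)/def2-SVP, in e, each at the reactant end of the path, at the transition state and at the product end: C6 0.21, 0.24, 0.37; O1 -0.22, 0.00, 0.01; O2 -0.05, -0.23, -0.44; O5 -0.21, -0.35, -0.46; C4 -0.06, 0.01, 0.14.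

O2 is the middle oxygen of the chain of three, bonded to O1 on one side and to O5 on the other. In the calculation, on the way to the transition state O2 has become more negative by 0.18 e: the largest such shift among the labelled atoms.

O1 is the oxygen bound to the spiro carbon C6; it sits next to O2-O5, joined to the O2 end of that bond. For this atom, on the way to the transition state O1 has become more positive by 0.22 e: the largest such shift among the labelled atoms.

By the transition state about half of the shift in charge on the labelled atoms has taken place.

Bond by bond, the Wiberg order (IAO basis, at B3LYP-D3(BJ)/def2-SVP) at the reactant end of the path, the transition state, the product end: C6-C4 0.95, 0.53, 0.00; O2-O5 0.96, 0.35, 0.06; C6-O1 0.92, 1.13, 1.50; O5-C4 0.97, 1.48, 1.80.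

O2-O5 joins two oxygens of the chain, and C6-C4 joins the spiro carbon to the methylene carbon on the opposite side of the five-membered ring. Between these two, at the transition state O2-O5, which breaks, has gone through 68% of its change in bond order, the most among the bonds that form or break, and C6-C4, which breaks, through 45%, the least.

Over the bonds that form or break (C6-C4 and O2-O5), and not over those that only change their order, the synchronicity at the transition state comes to 0.79; at 1 all of them would have gone through the same share of their change in bond order.

Opening the trioxygen ring at these two bonds has, by the computed energies, a 23.5 kcal/mol barrier in electronic energy above the reactant at its lowest located minimum at ωB97M-V/def2-TZVP//B3LYP-D3(BJ)/def2-SVP in the gas phase. ωB97M-V/def2-TZVP puts the barriers of this class too high, and here B3LYP-D3(BJ)/def2-SVP happens to be the better guide: in the gas phase it gives this step an electronic barrier of 13.9 kcal/mol above the reactant at its lowest located minimum.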